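`C[C:4]([CH3:1])=[CH:8]/[CH:9]=[N:3]/C1CC1>>C[C:4](=[CH2:1])/[CH:8]=[CH:9]\[NH:3]C1CC1`

`C[C:4]([CH3:1])=[CH:8]/[CH:9]=[N:3]/c1ccccc1>>C[C:4](=[CH2:1])/[CH:8]=[CH:9]\[NH:3]c1ccccc1`

The two reactions shown share their class: either one, taken from left to right as drawn, is a [1,5] sigmatropic shift of hydrogen from a methyl group, cis to the imine carbon and facing the lone pair of nitrogen, to the nitrogen of a 1-azadiene, giving a dienamine.

Both reactions run on the same chain of atoms, C1, C4, C8, C9 and N3, and in both the same hydrogen, H1, changes its partner. On the left-hand side of the cyclopropyl member and of the phenyl member stands the azadiene: C1 is a methyl carbon holding H1 and joined to C4, C4 is double-bonded to C8, C8 is singly bonded to C9, and C9 is double-bonded to N3. On the right-hand side of each stands the dienamine, with C1 as a methylene end and the former H1 on N3. The N3-H1 bond is new on that side, and the C1-H1 bond is gone. C1-C4 rises to a double bond and C8-C9 rises to a double bond, while C4-C8 drops to a single bond and C9-N3 drops to a single bond. The one group changed is the group on N3: a cyclopropyl ring in the cyclopropyl member, a phenyl ring in the phenyl member. On both sides of both reactions it sits directly on N3, an atom whose bonds change, joined there through a ring carbon.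

Which member has the lower, that is the more negative, reaction energy is said only for differences above 1.0 kcal/mol; what is compared throughout is the reaction energy at B3LYP-D3(BJ)/def2-SVP in the gas phase; right-hand side less left-hand side, taken between the reactant and the product, each at its lowest located minimum: that is either member's reaction energy; structures are not part of the comparison: reactants and products are those of B3LYP-D3(BJ)/def2-SVP, and so are the harmonic frequencies; each free energy is that of ideal gases at 1 atm and 298.15 K.

The cyclopropyl member has a reaction energy of 6.0 kcal/mol in electronic energy, the phenyl member one of 1.5 kcal/mol; the difference comes to 4.5 kcal/mol, and the lower value belongs to the phenyl member.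

In free energy, 6.9 kcal/mol is computed as the reaction energy of the cyclopropyl member, 2.3 kcal/mol as that of the phenyl member; the two differ by 4.6 kcal/mol, with the phenyl member the lower.

The difference, the phenyl member's reaction energy less the cyclopropyl member's, is itself a reaction energy: that of a formal exchange, the phenyl member's reaction run forwards and the cyclopropyl member's run backwards.

The cyclopropyl member's reaction energy shifts by +0.9 kcal/mol between electronic energy and free energy; the phenyl member's shifts by +0.8 kcal/mol: the difference goes from -4.5 kcal/mol to -4.6 kcal/mol, a change of 0.1 kcal/mol.

From 120 reactions of this class 146 pairs were formed and counted: signs aside, the median is 1.1 kcal/mol for a reaction energy's shift and 0.5 kcal/mol for a difference's change, and 0.9 kcal/mol bounds the change in eight pairs out of ten; a lower member can be named in electronic energy in 95 pairs: in free energy the same member is lower in 80, the other in none, and the call is too close in 15; this pair was itself counted for the class.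

For one more pair from the class, no correction is applied: the difference in electronic energy is taken over in free energy, and eight times out of ten that misses by 0.9 kcal/mol or less; in 80 of the 95 ranked pairs the lower member stays the same; one reaction energy alone shifts by 1.1 kcal/mol in the median, at least double the 0.5 kcal/mol of a difference; the accuracy of the harmonic treatment is not what these counts test.

This pair's own difference changes by 0.1 kcal/mol between the two settings, within the rule's 0.9 kcal/mol; the phenyl member stays the lower member, in electronic energy and in free energy.

How often such an estimate holds was counted on some computed cases of the class; for further cases it may hold less often.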